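`COCc1ccc[c:6]([C:3](=O)[N:7]=[N+:4]=[N-:1])c1`

Let us take this one straight from the drawing. Look at the carbonyl carbon C3. It carries the carbonyl oxygen, the ring carbon C6 and an azide chain that runs N7, N4, N1, with N7 bound to C3. As drawn, N4 has a formal positive charge and N1 a formal negative one. On the benzene ring sits a methoxymethyl group, with a single ring carbon between its point of attachment and C6.

Here is the step as drawn: `COCc1ccc[c:6]([C:3](=O)[N:7]=[N+:4]=[N-:1])c1>>COCc1ccc[c:6]([N:7]=[C:3]=O)c1.[N:4]#[N:1]`. The step drawn here, read from left to right, is a Curtius rearrangement.

Now compare the two sides, atom by atom. On the left, C6 is bonded to C3. On the right, C6 is bonded to N7, and C3 has no bond to the ring. So C6-N7 forms and C6-C3 breaks. N7 is bonded to N4 on the left and has lost it on the right, so N7-N4 breaks as well, and N4 leaves with N1 as dinitrogen. Two further bonds change their order: C3-N7 rises to a double bond, and N4-N1, drawn double on the left, is drawn triple on the right. That makes one bond formed and two broken. The oxygen stays on C3, and the methoxymethyl group appears unchanged on both sides.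

So what is open? How high is the climb, and where along the path does the transition state lie? Do the bonds change together, or one after the other? And does the path stop anywhere on the way?

Two conventions for what comes. Throughout, energies are given in electronic energy at B3LYP-D3(BJ)/def2-SVP in the gas phase, unless something else is named, and a barrier is counted from the minimum at the reactant end of the path. Also, bond orders are Wiberg bond orders in the IAO basis.

Look at C6, with its old partner C3 and its new partner N7, and look at N7-N4. At 22% of the stretch of the path in which the bonds change the electronic energy at B3LYP-D3(BJ)/def2-SVP in the gas phase is 40.9 kcal/mol above the minimum at the reactant end of the path, with C6-N7 at 2.12 Å (bond order 0.18), C6-C3 at 1.56 Å (0.80), N7-N4 at 1.77 Å (0.51).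

Where does the transition state lie? The transition state lies at 22% of the stretch of the path in which the bonds change, and judged by how far the bond changes have come, the transition state is early.

How high is it, then? You are looking at a barrier of 40.9 kcal/mol in electronic energy above the minimum at the reactant end of the path at B3LYP-D3(BJ)/def2-SVP in the gas phase. Beside it stands a barrier of 31.8 kcal/mol in electronic energy above the minimum at the reactant end of the path at ωB97M-V/def2-TZVP//B3LYP-D3(BJ)/def2-SVP in the gas phase.

Now follow the three bonds along the path. Which of them moves first? Along the path C6-N7 lags behind N7-N4, and along the path N7-N4 changes before C6-C3.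

Can you put positions on that? N7-N4 reaches half of its change at 17% of the stretch of the path in which the bonds change. At the ring carbon, C6-N7 reaches half of its change at 44% of that stretch, and C6-C3 reaches half of its change at 44% of that stretch.

Does the path stop anywhere, at an intermediate? The path runs in one stage.

Now go on to a point near the close of the stretch, and look at the same three bonds once more. What does C6 hold by now, and what remains of N7-N4? At 99% of the stretch of the path in which the bonds change the electronic energy at B3LYP-D3(BJ)/def2-SVP in the gas phase is 30.1 kcal/mol below the minimum at the reactant end of the path, with C6-N7 at 1.44 Å (bond order 0.95), C6-C3 at 2.14 Å (0.05), N7-N4 at 2.72 Å (0.01). At 99% of that stretch the path is not yet at its end: the energy there lies 16.9 kcal/mol above the minimum at the product end of the path. For the step as a whole, the calculation arrives at a reaction energy in electronic energy between the minima at the two ends of the path at B3LYP-D3(BJ)/def2-SVP in the gas phase that comes to -47.0 kcal/mol. With the geometries unchanged, a better level, ωB97M-V/def2-TZVP, gives this step a reaction energy of -55.0 kcal/mol.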